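`COC[C:4]1=[C:7](Cl)[C:6](=[O:1])[C:3](=[O:5])[O:2]1>>COC[C:4]([C:7](Cl)=[C:6]=[O:1])=[O:2].[C-:3]#[O+:5]`

`CC(=O)c1ccc([C:4]2=[C:7](Cl)[C:6](=[O:1])[C:3](=[O:5])[O:2]2)cc1>>CC(=O)c1ccc([C:4]([C:7](Cl)=[C:6]=[O:1])=[O:2])cc1.[C-:3]#[O+:5]`

Each of the two reactions drawn here, read from left to right, is a loss of carbon monoxide from a furan-2,3-dione to an alpha-oxoketene.

Both reactions start from the same five-membered ring, built from one oxygen and four carbons. Going round it, O2 is bonded to C3, C3 carries O5 as a carbonyl, C6 carries O1 as a second carbonyl, C7 carries chlorine, and C4 is bonded back to O2, with a double bond between C7 and C4. Two bonds break in each reaction, O2-C3 and C3-C6, and no new bond forms between atoms that were apart. C3 leaves the ring with O5 as carbon monoxide, and C3-O5 rises to a triple bond. The rest opens into a chain: O2-C4 rises to a double bond, giving a ketone at C4; C7-C4 drops to a single bond; C6-C7 rises to a double bond, giving the ketene unit of C7, C6 and O1, with chlorine still on C7.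

The one change from member to member is the group on C4. In the methoxymethyl member, C4 carries a methylene carbon bearing a methoxy group. In the 4-acetylphenyl member, C4 carries a benzene ring with an acetyl group opposite the point of attachment. C4 is an end of neither breaking bond, but its bonds to O2 and C7 change, and O2 is an end of O2-C3. The group therefore sits directly on a ring atom taking part in the change, and its own bond to C4 stays intact.

A barrier means, for both members, the height above the reactant at its lowest located minimum; the barriers are given in electronic energy, in the gas phase; no structure is optimised anew for either level: the geometries are those of B3LYP-D3(BJ)/def2-SVP; no lower barrier is named where the two lie within 1.0 kcal/mol.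

The methoxymethyl member comes to a barrier of 28.7 kcal/mol at B3LYP-D3(BJ)/def2-SVP, the 4-acetylphenyl member to one of 35.0 kcal/mol: the methoxymethyl member has the lower barrier, by 6.3 kcal/mol.

For the methoxymethyl member the barrier at ωB97M-V/def2-TZVP is 29.0 kcal/mol, for the 4-acetylphenyl member it is 32.6 kcal/mol; the methoxymethyl member's is the lower by 3.6 kcal/mol.

From B3LYP-D3(BJ)/def2-SVP to ωB97M-V/def2-TZVP the methoxymethyl member's barrier moves by +0.3 kcal/mol and the 4-acetylphenyl member's by -2.4 kcal/mol; the gap, the 4-acetylphenyl member's barrier less the methoxymethyl member's, goes from +6.3 kcal/mol to +3.6 kcal/mol: a move of 2.7 kcal/mol.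

Taking the counted pairs of the class together, 345 pairs of 238 reactions, the median size of a barrier's move is 0.7 kcal/mol, that of a gap's move 0.5 kcal/mol; 1.9 kcal/mol or less is the move of eight gaps in ten; where the gap is called at B3LYP-D3(BJ)/def2-SVP, in 196 pairs, the order holds at ωB97M-V/def2-TZVP in 171, turns in 2 and is too close to call in 23; the count takes in this pair too.

Where a further pair of the class comes in, the gap at B3LYP-D3(BJ)/def2-SVP carries over to ωB97M-V/def2-TZVP as it is, within 1.9 kcal/mol in eight cases of ten; a barrier by itself moves by 0.7 kcal/mol in the median, more than a gap (0.5 kcal/mol) but less than twice as far; none of these numbers says how accurate either level is.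

This pair's own move of the gap, 2.7 kcal/mol, lies beyond the 1.9 kcal/mol that covers eight cases of ten; the pair's order holds: the methoxymethyl member has the lower barrier at B3LYP-D3(BJ)/def2-SVP and at ωB97M-V/def2-TZVP.

How often such an estimate holds was counted on some computed cases of the class; for further cases it may hold less often.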